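`C/[CH:7]=[N+:8](/C)[O-:5].C/[CH:3]=[N:9]/C`

Methyl groups stand on C7, N8, C3 and N9 in `C/[CH:7]=[N+:8](/C)[O-:5].C/[CH:3]=[N:9]/C>>C[C@@H:7]1[N:8](C)[O:5][C@H:3](C)[N:9]1C`, and O5 has N8 as its one neighbour. The step drawn here, read from left to right, is a 1,3-dipolar cycloaddition of a nitrone to an imine. In the nitrone, C7 carries one hydrogen and a double bond to N8, which holds the formal positive charge; O5, singly bonded to N8, holds the formal negative charge. In the imine, C3 carries one hydrogen and a double bond to N9. Two bonds form, C7-N9 and O5-C3. C7-N8 drops to a single bond, and N9-C3 drops to a single bond. The product `C[C@@H:7]1[N:8](C)[O:5][C@H:3](C)[N:9]1C` is a neutral five-membered ring in which N9 is bonded to both C7 and C3, O5 is bonded to C3, and C7 and C3 are stereocentres. Both barriers count from the separated molecules, at B3LYP-D3(BJ)/def2-SVP in the gas phase, with geometries and harmonic frequencies of that level; in this class two molecules meet at the saddle point. Vibrations keep half a quantum each even at absolute zero: the zero-point energy; its change on the way to the saddle point goes into the barrier. For this step the calculation gives 9.5 kcal/mol in electronic energy and 11.8 kcal/mol with zero-point energy: its correction is +2.3 kcal/mol. In the 64 steps counted for this class the median correction is +2.0 kcal/mol, four in five from +1.6 kcal/mol to +2.2 kcal/mol; this step's correction lies over that range. With 2.0 kcal/mol added, the electronic barrier met the barrier with zero-point energy within 0.4 kcal/mol in at least four of five counted steps; the same serves for a further step of the class. Applied here the rule yields 11.5 kcal/mol, the calculation 11.8 kcal/mol; that leaves 0.3 kcal/mol, which is inside the margin; the margin is the greater distance from the median to an end of the range, so a step past the end nearer the median may still fall inside it.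

How often such an estimate holds was counted on some computed cases of the class; for further cases it may hold less often.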